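`CC(C)C[C@H](NC(=O)[C@@H]1CCCN1)C(=O)[NH:6][C:4]1([C:1](N)=O)[CH2:2][CH2:8][CH2:7][CH2:5][CH2:3]1`

Every bond and every stereocentre stays as it is across this step, with the proline joined to the leucine and the leucine joined through N6 to the ring: `CC(C)C[C@H](NC(=O)[C@@H]1CCCN1)C(=O)[NH:6][C:4]1([C:1](N)=O)[CH2:2][CH2:8][CH2:7][CH2:5][CH2:3]1`. The motion is a cyclohexane ring leaving its chair. The atoms on the move are C4, C3, C5, C7, C8 and C2, and both the peptide chain and the primary amide hang from C4. The isobutyl side chain of leucine and the pyrrolidine ring of proline sit at the far end of that chain. A neural network potential named OrbMol v2 gave both geometries and energies. N6 on C4 is axial and C1 on C4 is equatorial in the starting chair.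

The forecaster took the parent ring as the scale: leaving a chair meant crossing a half-chair-like crest with torsions eclipsed around part of the ring, then settling into a flexible twist-boat that kept some torsional strain. C4 was the only substituted ring atom, and the forecaster judged that axial N6 met axial hydrogens across the ring, a mild strain given a small nitrogen whose acyl chain could point outward, while equatorial C1 had few contacts. In the twist-boat those two groups seemed to take more even positions, relieving that crowding, and a slightly raised start pointed to a barrier and an endpoint a little below the parent's. Crowding at the fully substituted C4 could lift the crest if C4 sat in the flattened section, but the forecaster reasoned that the ring could pick a path around it. Any hydrogen bond from the primary amide to the peptide carbonyl or along the backbone was thought likely to survive, as the chain could adjust, and the distant leucine and proline portions were treated as spectators. The forecaster therefore committed to a barrier just under the parent value and an endpoint somewhat below the parent's.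

Now the calculation. Gas-phase electronic energy is meant, counted from the starting minimum, except where stated. The path crosses a saddle point 10.0 kcal/mol above the start in electronic energy. One starting conformer underlies the barrier. For the barrier in electronic energy the guess, 10.0 kcal/mol, equals what was computed. The calculation also gives 9.9 kcal/mol as the free energy of activation at 298 K (Grimme's treatment of low modes). The ring begins as a chair and finishes as a twist-boat. The second minimum sits 5.6 kcal/mol above the first in electronic energy. The guess of 5.0 kcal/mol for the end minus the start in electronic energy came out 0.6 kcal/mol too low. The free energy of the step at 298 K comes to 5.7 kcal/mol. From there the ring faces 4.4 kcal/mol in electronic energy for the reverse step. The total pucker of the ring is 0.57 Å in the chair, 0.59 Å at the top of the barrier and 0.77 Å in the twist-boat. The potential was built to copy ωB97M-V with def2-TZVPD. Whether this chair is the lower of the two was not computed. This is the first leg of a ring inversion; the way on to the other chair was not computed.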